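`c1cncc([C:10]#[N+:4][CH-:7][C:1]2=[C:6]([CH3:5])CCC2)c1`

The bonds to be made and broken are H5-C10 and H5-C5, in the reaction `c1cncc([C:10]#[N+:4][CH-:7][C:1]2=[C:6]([CH3:5])CCC2)c1>>c1cncc(/[CH:10]=[N:4]/[CH:7]=[C:1]2/CCC[C:6]2=[CH2:5])c1`. As drawn, from left to right, this step is a [1,6] shift of hydrogen from a methyl group, cis to the dipole on the far carbon of the vinyl group, to the nitrile carbon of a C-vinyl nitrile ylide, giving a 2-azatriene. In the reactant, C10 bears a pyridine ring, attached at a ring carbon beta to the ring nitrogen, and is triply bonded to N4, which carries a formal positive charge. N4 is bonded to C7, which bears one hydrogen and a formal negative charge. C7 is bonded to C1, a member of a five-membered carbocycle whose remaining atoms are C6 and three methylene groups. C1 and C6 are joined by the double bond of that ring, and C6 bears the methyl group of C5, whose three hydrogens include H5. The chain that links C5 to C10 runs through C6, C1, C7 and N4, six atoms counted with both ends. H5 passes from C5 to C10. C10, which has no hydrogen in the reactant, bears the former H5 in the product. The carbon-nitrogen triple bond of the reactant is drawn as a double bond in the product. C5-C6 rises to a double bond, and C5 becomes a methylene end with two hydrogens. C6-C1 drops to a single bond. C1-C7 rises to a double bond. The product carries no formal charges, and its three double bonds alternate with single bonds along the chain from C10 to C5. Barriers are told in electronic energy, at B3LYP-D3(BJ)/def2-SVP; the structures are the gas-phase ones throughout, and a solvent model is laid on them in single-point calculations; as its zero a barrier has the reactant at its lowest located minimum. From the gas phase to a conductor-like polarizable continuum model of acetonitrile this step's barrier goes from 14.7 kcal/mol to 15.6 kcal/mol: the change of medium shifts the barrier by +0.9 kcal/mol. With 166 steps of this class counted, the shifts centre on a median of +1.2 kcal/mol, with eight of ten inside +0.8 kcal/mol to +1.5 kcal/mol; this step belongs to those counted and lies within that span. When a further step of the class is taken up, add 1.2 kcal/mol to its barrier in the gas phase to estimate the one in the conductor-like model of acetonitrile; the margin that goes with the estimate is 0.4 kcal/mol, the span's greatest distance from the median; such a margin leaves the continuum model's own error aside. This step's barrier by the rule is 14.7 kcal/mol plus 1.2 kcal/mol, which is 15.9 kcal/mol; in the conductor-like model of acetonitrile the calculation finds 15.6 kcal/mol, so that 0.3 kcal/mol lies between the two, inside the margin; with nothing added the gap would be 0.9 kcal/mol.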